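`COC(=O)C[C:5](=[O:6])[SiH:8](C)C>>COC(=O)C[C:5][O:6][SiH:8](C)C`

`C[SiH:8](C)[C:5](c1ccncc1)=[O:6]>>C[SiH:8](C)[O:6][C:5]c1ccncc1`

Each of the two reactions drawn here, read from left to right, is a 1,2-shift of silicon from carbon to oxygen in an acylsilane.

The (methoxycarbonyl)methyl member and the 4-pyridyl member share one reacting core. In each molecule a silicon atom, Si8, carries two methyl groups and one hydrogen and is bonded to the carbonyl carbon C5, whose oxygen is O6. In both reactions the new bond Si8-O6 forms and Si8-C5 breaks, and C5-O6 drops to a single bond. The two methyl groups and the hydrogen stay on Si8. One group is changed from member to member, and it sits directly on C5, an atom with a bond that breaks. In the (methoxycarbonyl)methyl member that group is a methylene carbon bonded to C5, and this methylene carbon carries a methyl ester. In the 4-pyridyl member C5 is bonded directly to a carbon of a pyridine ring. That ring has six members, one of them nitrogen, and it is joined through the carbon opposite the nitrogen. In each product the chain runs from Si8 through O6 to C5. There C5 is bonded to O6 and the changed group and nothing else, as a carbene carbon.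

The numbers compared are electronic energies in the gas phase; either member's barrier starts from the reactant at its lowest located minimum; at 1.0 kcal/mol or less a gap counts as too close to call; each structure is the one optimised at B3LYP-D3(BJ)/def2-SVP, whatever the level of its energy.

The (methoxycarbonyl)methyl member's barrier stands at 38.8 kcal/mol and the 4-pyridyl member's at 37.3 kcal/mol at B3LYP-D3(BJ)/def2-SVP; the gap is 1.5 kcal/mol, and the lower barrier is the 4-pyridyl member's.

For the (methoxycarbonyl)methyl member the barrier at B3LYP-D3(BJ)/def2-TZVP is 34.7 kcal/mol, for the 4-pyridyl member it is 33.8 kcal/mol; the gap, 0.9 kcal/mol, is too close to call.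

Between B3LYP-D3(BJ)/def2-SVP and B3LYP-D3(BJ)/def2-TZVP the two barriers move by -4.1 kcal/mol (the (methoxycarbonyl)methyl member) and -3.5 kcal/mol (the 4-pyridyl member); the 4-pyridyl member's barrier less the (methoxycarbonyl)methyl member's makes a gap of -1.5 kcal/mol before the change and of -0.9 kcal/mol after, a move of 0.6 kcal/mol.

With 98 pairs of 80 reactions of this class counted, by size, the median move is 3.5 kcal/mol for a barrier and 0.2 kcal/mol for a gap, and eight gaps of ten move by 0.5 kcal/mol or less; 60 of the pairs have a gap that is called at B3LYP-D3(BJ)/def2-SVP: at B3LYP-D3(BJ)/def2-TZVP the order is kept in 57 of these, turned round in none and too close to call in 3; the count holds this pair too.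

Where a further pair of the class comes in, the gap at B3LYP-D3(BJ)/def2-TZVP is usually found within 0.5 kcal/mol of the gap at B3LYP-D3(BJ)/def2-SVP; a single barrier is another matter: its median move, 3.5 kcal/mol, is at least twice the gap's, 0.2 kcal/mol; none of these numbers says how accurate either level is.

The gap of this pair moves by 0.6 kcal/mol, which lies beyond the 0.5 kcal/mol of eight in ten; the pair's order, called at B3LYP-D3(BJ)/def2-SVP, comes too close to call at B3LYP-D3(BJ)/def2-TZVP.

How often such an estimate holds was counted on some computed cases of the class; for further cases it may hold less often.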